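Question: how does `OCC#C[C@H]1CN1` rearrange to `OCC1=C=CNC1`, how high is the barrier, and what does the transition state look like?

On seeing the structures, the forecaster thought of a carbon shift across the propargyl unit, with the methylene carbon of the three-membered ring travelling to the far alkyne carbon. The forecaster reasoned that the nitrogen lone pair could push into the opening ring bond, and that the alkyne next to it could spread the developing charge toward the carbon that receives the migrating group. The forecaster judged the hydroxymethyl group to be a spectator. The forecaster pictured the cumulated unit of the product as severely bent inside its ring, and it reasoned that the product should therefore lie above the reactant in energy. From that the forecaster inferred that the transition state would be late, with the old bond already stretched a good way and the new one already rather short. The forecaster argued that poor orbital overlap in such a shift should make the climb costly, and that the need to swing the methylene carbon across would add to it.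

Now the structures as drawn. The labelled reaction is `OC[C:9]#[C:8][C@@H:3]1[NH:5][CH2:4]1>>OC[C:9]1=[C:8]=[CH:3][NH:5][CH2:4]1`. In the reactant C3, C4 and N5 make up a ring of three atoms, and C3 carries the alkyne C8 and C9. C9 also carries the hydroxymethyl group. In the product C4 is bonded to C9, so a ring of five atoms results: C9, C8, C3, N5 and C4. C3-C4 breaks and C9-C4 forms. At the saddle point the reacting atoms C4, C3, C8 and C9 form a ring of four atoms.

Geometry is the place to start. In the calculation the path has a single stage, and the saddle point carries a single imaginary frequency of 558i cm-1. The bond that opens begins as C3-C4 at 1.50 Å at the reactant end of the path. The optimised saddle point has C3-C4 at 1.80 Å at the transition state. On this distance, the forecast of 2.25 Å for C3-C4 is 0.45 Å longer than the calculated value. The closing contact appears there as C9-C4 at 1.96 Å, on its way to C9-C4 at 1.51 Å at the product end of the path. The blind forecast of 2.15 Å for C9-C4 at the transition state is 0.19 Å longer than the calculated value. Within the imaginary mode C9-C4 makes up 75% of the stretching of the two forming and breaking bonds in the imaginary mode.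

How far have the bonds come? A word on definitions: the bond orders are of Wiberg's kind, in the IAO basis and the charges are IAO charges. The analysis shows C3-C4 with a bond order of 0.40 at the transition state and C9-C4 with a bond order of 0.42. Expressed as progress, C3-C4 has covered 59% of the way to its product bond order, and C9-C4 has covered 40% of the way to its product bond order. For the pair, on average the two forming and breaking bonds stand at 49% of their change in bond order, and the computed structure has a synchronicity of 0.81 at the transition state. As for the position of the saddle point along the path, the blind forecast that the transition state would be late does not hold: the transition state is central.

The charges can be read in pairs. C3 carries -0.04 e on C3 at the reactant end of the path and 0.14 e on C3 at the transition state. C4 carries -0.16 e on C4 at the reactant end of the path and -0.18 e on C4 at the transition state.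

What remains is the energy. By convention, energies are given in electronic energy at B3LYP-D3(BJ)/def2-SVP in the gas phase, unless something else is named, and a barrier is counted from the minimum at the reactant end of the path. The two ends of the path are separated by a reaction energy of 0.8 kcal/mol in electronic energy between the minima at the two ends of the path at B3LYP-D3(BJ)/def2-SVP in the gas phase. The climb to the saddle point comes out as a 71.2 kcal/mol barrier in electronic energy above the minimum at the reactant end of the path at B3LYP-D3(BJ)/def2-SVP in the gas phase. Set against this, the blind forecast of 42.0 kcal/mol for the barrier in electronic energy above the minimum at the reactant end of the path at B3LYP-D3(BJ)/def2-SVP in the gas phase lies 29.2 kcal/mol under the calculated value.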